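At the reactant end of the path, every bond stands as drawn on the left of the arrow in `CC(C)/[CH:4]=[S+:9]/[O-:7].C[C:2]#[C:1]c1ccco1>>CC(C)[C@@H:4]1[S:9][O:7][C:1](c2ccco2)=[C:2]1C`.

As drawn, from left to right, this step is a 1,3-dipolar cycloaddition of a sulfine (a thiocarbonyl oxide) to an alkyne.

Start with the left-hand molecule. C4 carries one hydrogen and the isopropyl group, and it is double-bonded to S9. S9 bears a positive formal charge, and O7, attached to S9, bears a negative one. In the right-hand molecule C1 and C2 share a triple bond. C2 carries a methyl group, and C1 carries a furan ring.

Reading across the arrow, two bonds form: C4-C2 links a carbon of each molecule, and O7-C1 links the oxygen to the alkyne carbon that bears the furan ring. C4-S9 drops to a single bond, and C2-C1 drops to a double bond. The product has a ring of five atoms: C4, S9, O7, C1 and C2. The isopropyl group stays on C4, the methyl group on C2 and the furan ring on C1.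

The drawn structures fix which atoms end up joined. The energy along the way comes from the calculation. Barriers are counted from the complex of the two partners; unless something else is named they are given in electronic energy, in the gas phase, at B3LYP-D3(BJ)/def2-SVP. Charges are IAO charges and bond orders are Wiberg bond orders in the IAO basis.

Look at C4 and C2, and at O7 and C1, the two pairs of atoms that become bonded. 26% into the stretch of the path in which the bonds change, the electronic energy at B3LYP-D3(BJ)/def2-SVP in the gas phase stands at 21.1 kcal/mol above the complex of the two partners; C4-C2 is 2.25 Å long (bond order 0.28), O7-C1 is 2.47 Å long (0.14).

Where does the transition state lie? The transition state comes at 33% of the stretch of the path in which the bonds change. Judged by how far the bond changes have come, the transition state is early.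

How high does it stand? The calculation gives a barrier of 21.7 kcal/mol in electronic energy above the complex of the two partners at B3LYP-D3(BJ)/def2-SVP in the gas phase. Beside it stands a barrier of 30.0 kcal/mol in electronic energy above the complex of the two partners at ωB97M-V/def2-TZVP//B3LYP-D3(BJ)/def2-SVP in the gas phase.

In how many stages do the bonds change? Along the path the bonds change in one stage.

Do C4-C2 and O7-C1 change in step, or does one of them trail the other? Along the path O7-C1 lags behind C4-C2. C4-C2 reaches half of its change at 39% of the stretch of the path in which the bonds change, and O7-C1 reaches half of its change at 66% of that stretch.

Return to the same two pairs of atoms, C4 with C2 and O7 with C1. 76% into the stretch of the path in which the bonds change, the electronic energy at B3LYP-D3(BJ)/def2-SVP in the gas phase stands at 5.1 kcal/mol below the complex of the two partners; C4-C2 is 1.60 Å long (bond order 0.93), O7-C1 is 1.86 Å long (0.67). The point at 76% of that stretch is not the path's end: its energy stands 46.7 kcal/mol above the minimum at the product end of the path. The full path has a reaction energy in electronic energy between the minima at the two ends of the path at B3LYP-D3(BJ)/def2-SVP in the gas phase that comes to -51.8 kcal/mol. Oxidised sulfur needs a larger basis than def2-SVP. This step's reaction energy is better taken from ωB97M-V/def2-TZVP, which on the same geometries gives -43.6 kcal/mol.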